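The forecaster could see the drawn structures and the list of bonds that change, and the numbers of the calculation would stay hidden from it. The reaction as drawn is `C/[CH:8]=[CH:5]\N.C=[CH:7][N:1](C)C>>C=[CH:7][CH:8](C)[CH:5](N)[N:1](C)C`. Partner A is `C=[CH:7][N:1](C)C`, which bears N1 and C7, and partner B is `C/[CH:8]=[CH:5]\N`, which bears C5 and C8. In partner A, N1 carries two methyl groups and is bonded to C7, and C7 carries the terminal methylene. In partner B, C8 carries a methyl group, C5 carries a primary amino group, and C5-C8 is drawn as a double bond. C7-C8 forms, N1-C5 forms, N1-C7 breaks, and C5-C8 drops to a single bond. The reacting atoms form a ring of four atoms at the transition state. In the product C5 bears both nitrogens, and C8 links C5 to C7, which keeps its double bond to the terminal methylene.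

The forecaster reasoned that C8 would push electron density onto C7 while C5 would turn electron-poor and catch the departing nitrogen. The forecaster judged a four-centre transfer of this kind to be geometrically awkward and poor in orbital terms. The primary amino group should ease the positive character building on C5, and the two methyl groups should make N1 a reasonable migrating group. The forecaster concluded that this help would only partly offset the awkward geometry. At the transition state N1 should lie roughly midway between C5 and C7. The forecaster reasoned that N1-C7 would be stretched well past a normal single bond, and that N1-C5 would be slightly longer. The forecaster assumed that bond making and bond breaking would be about equally advanced, and it concluded that the transition state would be central.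

The calculated path opens with N1-C7 at 1.38 Å at the reactant end of the path, and the saddle point has N1-C7 at 1.56 Å at the transition state. The forecast of 1.95 Å for N1-C7 was 0.39 Å too long. At the other carbon the path closes with N1-C5 at 1.47 Å at the product end of the path, and the saddle point has N1-C5 at 2.07 Å at the transition state. The forecast of 2.05 Å for N1-C5 was 0.02 Å too short, which counts as a hit. N1-C7 at the transition state, 1.56 Å, is shorter than N1-C5, 2.07 Å. For the carbon-carbon bond the optimised structures give C7-C8 at 1.64 Å at the transition state and C7-C8 at 1.51 Å at the product end of the path.

Lengths leave the bond orders still to be read. By bond order is meant the Wiberg bond order in the IAO basis, by charge the IAO charge, at B3LYP-D3(BJ)/def2-SVP. The saddle point carries C7-C8 with a bond order of 0.81 at the transition state, N1-C5 with a bond order of 0.39 and N1-C7 with a bond order of 0.81. The drawn double bond of partner B appears as C5-C8 with a bond order of 1.06. C7-C8 has covered 79% of the way to its product bond order; N1-C5 has covered 40% of the way to its product bond order; N1-C7 has covered 30% of the way to its product bond order. Bond making, chiefly at C7-C8, is thus ahead of bond breaking, whereas the forecaster had assumed that they would be about equally advanced. The three forming and breaking bonds have made 50% of their change in bond order on average, and the blind forecast that the transition state would be central holds: this is a central transition state. The path runs in one stage. Along the path N1-C5 lags behind C7-C8, and along the path N1-C7 lags behind C7-C8. Partner B has given up 0.28 e of charge at the transition state, and partner A has taken up 0.28 e of charge at the transition state.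

The energy of the climb remains. What follows is electronic energy at M06-2X/def2-TZVP on geometries from B3LYP-D3(BJ)/def2-SVP in the gas phase wherever nothing else is named, with each barrier counted from the separated molecules. The electronic distortion energy of partner A at B3LYP-D3(BJ)/def2-SVP in the gas phase, 47.2 kcal/mol, is larger than that of partner B, 23.9 kcal/mol. The contact between the partners brings an electronic interaction energy of -17.5 kcal/mol between the two distorted partners at the transition state at B3LYP-D3(BJ)/def2-SVP in the gas phase. The 47.2 kcal/mol of electronic energy to distort partner A, the 23.9 kcal/mol of electronic energy to distort partner B and the electronic interaction energy of -17.5 kcal/mol between them add up to the barrier of 53.6 kcal/mol in electronic energy above the separated molecules at B3LYP-D3(BJ)/def2-SVP in the gas phase. Keeping the structures of the saddle point and of the minima on both sides as B3LYP-D3(BJ)/def2-SVP gave them, the barrier in electronic energy above the separated molecules in the gas phase is 53.6 kcal/mol at B3LYP-D3(BJ)/def2-SVP, 57.4 kcal/mol at ωB97M-V/def2-TZVP and 58.3 kcal/mol at M06-2X/def2-TZVP. The blind forecast of 37.0 kcal/mol for the barrier in electronic energy above the separated molecules at M06-2X/def2-TZVP//B3LYP-D3(BJ)/def2-SVP in the gas phase was 21.3 kcal/mol too low.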